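The methyl member: `FC(F)(F)[C:3]#[N+:2][O-:4].C[C:5]1=[CH:6]CCC1=O>>C[C@@:5]12C(=O)CC[C@@H:6]1[C:3](C(F)(F)F)=[N:2][O:4]2`

The methoxycarbonyl member: `FC(F)(F)[C:3]#[N+:2][O-:4].COC(=O)[C:5]1=[CH:6]CCC1=O>>COC(=O)[C@:5]12C(=O)CC[C@H:6]1[C:3](C(F)(F)F)=[N:2][O:4]2`

Read from left to right, both reactions drawn here are of one class: each is a 1,3-dipolar cycloaddition of a nitrile oxide to an alkene.

The two structures differ in one group: C5 of the cyclopentenone carries a methyl group in the methyl member and a methoxycarbonyl group, a methyl ester, in the methoxycarbonyl member. The nitrile oxide is the same in both: a trifluoromethyl group on C3, C3 triple-bonded to N2, and N2 singly bonded to O4, with a formal plus charge on N2 and a formal minus charge on O4. The alkene partner is a ring of five carbons holding a ketone. Its double bond is C5-C6. C5 is bonded directly to the ketone carbon, and C6 bears one hydrogen and a ring methylene. In both reactions two bonds form: C3-C6 and O4-C5. C5-C6 drops to a single bond, and C3-N2 is drawn as a double bond in the product. No bond breaks as drawn. The changed group stands directly on C5, an atom that takes one of the new bonds, and no bond within the group is made or lost. Each product is bicyclic: the cyclopentanone ring keeps its ketone and shares C5-C6 with a new isoxazoline ring made of C3, N2, O4, C5 and C6. The trifluoromethyl group stays on C3, and C5 holds no hydrogen: it is bonded to O4, C6, the ketone carbon and the group that differs.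

The zero of both barriers is the separated molecules; no structure is optimised anew for either level: the geometries are those of B3LYP-D3(BJ)/def2-SVP; the barriers are given in electronic energy, in the gas phase; two barriers that lie 1.0 kcal/mol or less apart count as too close to call.

At M06-2X/def2-TZVP the calculation gives 14.8 kcal/mol for the methyl member and 13.6 kcal/mol for the methoxycarbonyl member: the two lie 1.2 kcal/mol apart, and the methoxycarbonyl member has the lower barrier.

For the methyl member the barrier at ωB97M-V/def2-TZVP is 12.2 kcal/mol, for the methoxycarbonyl member it is 10.8 kcal/mol: the two lie 1.4 kcal/mol apart, and the methoxycarbonyl member has the lower barrier.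

Between M06-2X/def2-TZVP and ωB97M-V/def2-TZVP the two barriers move by -2.6 kcal/mol (the methyl member) and -2.8 kcal/mol (the methoxycarbonyl member); the gap, the methoxycarbonyl member's barrier less the methyl member's, goes from -1.2 kcal/mol to -1.4 kcal/mol: a move of 0.2 kcal/mol.

Taking the counted pairs of the class together, 865 pairs of 961 reactions, by size, the median move is 3.1 kcal/mol for a barrier and 0.2 kcal/mol for a gap, and eight gaps of ten move by 0.6 kcal/mol or less; the order that is called at M06-2X/def2-TZVP, in 479 pairs, stands at ωB97M-V/def2-TZVP in 462, is turned round in none and is too close to call in 17; this pair is one of those counted.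

Should a further pair of this class come up, the estimate of the gap at ωB97M-V/def2-TZVP is the gap at M06-2X/def2-TZVP, to within 0.6 kcal/mol in eight cases of ten; against a gap's 0.2 kcal/mol, a barrier's own median move is 3.1 kcal/mol: twice as much or more; these numbers are on the change of level alone, not on how true either level is.

This pair's gap moves by 0.2 kcal/mol, within the allowance of 0.6 kcal/mol; the pair's order holds: the methoxycarbonyl member has the lower barrier at M06-2X/def2-TZVP and at ωB97M-V/def2-TZVP.

How often such an estimate holds was counted on some computed cases of the class; for further cases it may hold less often.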